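`CC[C:1]1=[CH:4][O:5][C:3]1(C)C`

The bonds we have to talk through are O5-C3, O5-C4, C1-C3 and C4-C1, in the step drawn as `CC[C:1]1=[CH:4][O:5][C:3]1(C)C>>CC[C:1]([CH:4]=[O:5])=[C:3](C)C`. O5-C3 breaks. O5-C4 rises to a double bond, C1-C3 rises to a double bond, and C4-C1 drops to a single bond. As drawn, from left to right, this step is a four-electron ring opening of a 2H-oxete.

Let us stay with the drawing for a moment. The ring as drawn holds four atoms. O5 is bonded to both C3 and C4, and C1 closes the ring by its bonds to those same two carbons. An ethyl group sits on C1, two methyl groups sit on C3, and C4 carries a hydrogen. In the product, the ethyl group is still on C1, the two methyl groups are still on C3, and O5 is a terminal oxygen on C4.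

That leaves us with several open questions. How far apart are O5 and C3 at the saddle point? Have O5-C4, C1-C3 and C4-C1 moved along with the breaking bond? Does charge gather on either end of O5-C3? How high is the pass, and where does the step end?

We begin with the distance. Along the calculated path we meet an O5-C3 distance of 1.49 Å at the reactant end of the path, and then an O5-C3 distance of 2.07 Å at the transition state.

Now we can turn to the electrons. The bond orders are of Wiberg's kind, in the IAO basis and the charges are IAO charges, at B3LYP-D3(BJ)/def2-SVP. For the breaking bond we have a bond order of 0.43 for O5-C3 at the transition state, and O5-C3 stands at 56% of its change in bond order. The same geometry carries a bond order of 1.38 for O5-C4, a bond order of 1.17 for C1-C3 and a bond order of 1.50 for C4-C1.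

What about the two ends of the breaking bond? The oxygen end shows a charge of -0.39 e on O5 at the reactant end of the path, and then a charge of -0.48 e on O5 at the transition state. The carbon end shows a charge of 0.25 e on C3 at the reactant end of the path, and then a charge of 0.26 e on C3 at the transition state.

Where does this structure lie between the two ends of the path? The saddle point is central, and along the path the bonds change in one stage.

Now the height of the pass. Barriers are counted from the minimum at the reactant end of the path; unless something else is named they are given in electronic energy, in the gas phase, at M06-2X/def2-TZVP//B3LYP-D3(BJ)/def2-SVP. For this step the calculation arrives at a barrier of 32.3 kcal/mol in electronic energy above the minimum at the reactant end of the path at M06-2X/def2-TZVP//B3LYP-D3(BJ)/def2-SVP in the gas phase.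

Does a surrounding medium change that picture? Going from the gas phase to a conductor-like polarizable continuum model of acetonitrile at B3LYP-D3(BJ)/def2-SVP, in electronic energy, lowers the barrier, counted from the reactant at its lowest located minimum, by 2.2 kcal/mol.

Where does the step end, once the ring has gone? The path closes with a reaction energy in electronic energy between the minima at the two ends of the path at M06-2X/def2-TZVP//B3LYP-D3(BJ)/def2-SVP in the gas phase that comes to -18.3 kcal/mol.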